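`COC(=O)CC[CH2:9][C:7](=O)[N:1]=[N+:6]=[N-:2]`

Three bonds carry this step: C9-N1 has to form, and C9-C7 and N1-N6 have to break. Here is the whole reaction on the board: `COC(=O)CC[CH2:9][C:7](=O)[N:1]=[N+:6]=[N-:2]>>COC(=O)CC[CH2:9][N:1]=[C:7]=O.[N:6]#[N:2]`.

Let us take the left side slowly. C7 is a carbonyl carbon with three neighbours: its oxygen, C9 and N1. C9 is the methylene carbon next to C7, one of three in the chain that runs to the ester group. N1 starts a chain of three nitrogens, N1, N6 and N2. In the drawing, N6 carries the positive formal charge and N2 the negative one.

Now the right side. C9 is bonded to N1, and C7 has gone from three neighbours to two: N1 and its oxygen. Every atom on this side is drawn neutral. N6 and N2 have left as `[N:6]#[N:2]`. One molecule goes in and two come out. Two other bonds stay in place and change as drawn: C7-N1 rises to a double bond, and the link from N6 to N2 is drawn double on the left and triple on the right. N1 has two neighbours on either side of the arrow, C7 and N6 on the left, C7 and C9 on the right. The ester group at the other end of the chain is drawn the same on both sides.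

The step drawn here, read from left to right, is a Curtius rearrangement.

So what do we want to know? Where along the path does the transition state lie? How high is it? Do the bonds change together, or one after the other? And what is the energy of the whole step?

Two conventions go in the corner of the board. Unless something else is named, an energy here is an electronic energy at B3LYP-D3(BJ)/def2-SVP in the gas phase, and a barrier is counted from the minimum at the reactant end of the path. For the bonds, bond orders are Wiberg bond orders in the IAO basis and charges are IAO charges.

Where, then, is the saddle point? The transition state lies at 24% of the stretch of the path in which the bonds change. Judged by how far the bond changes have come, the transition state is early.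

For the height of that saddle point we write down a barrier in electronic energy above the minimum at the reactant end of the path at B3LYP-D3(BJ)/def2-SVP in the gas phase that comes to 35.1 kcal/mol. Right beside it goes a barrier in electronic energy above the minimum at the reactant end of the path at ωB97M-V/def2-TZVP//B3LYP-D3(BJ)/def2-SVP in the gas phase that comes to 27.0 kcal/mol.

Our three bonds are the thing to look at now, C9-N1, C9-C7 and N1-N6, each with its length and its bond order. 25% into the stretch of the path in which the bonds change, the electronic energy at B3LYP-D3(BJ)/def2-SVP in the gas phase stands at 35.1 kcal/mol above the minimum at the reactant end of the path; C9-N1 is 2.17 Å long (bond order 0.18), C9-C7 is 1.59 Å long (0.77), N1-N6 is 1.83 Å long (0.44).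

Now the question of sequence, which we take in two parts. What does the path as a whole do? Along the path the bonds change in one stage. And where does the nitrogen link stand among the others? In the calculation, along the path N1-N6 changes before C9-C7, and along the path C9-N1 lags behind N1-N6.

We walk on along the path and keep our eyes on the same three bonds, asking whether C9 is now held by N1 or by C7, and what remains between N1 and N6. 74% into the stretch of the path in which the bonds change, the electronic energy at B3LYP-D3(BJ)/def2-SVP in the gas phase stands at 8.5 kcal/mol below the minimum at the reactant end of the path; C9-N1 is 1.67 Å long (bond order 0.76), C9-C7 is 1.98 Å long (0.14), N1-N6 is 2.53 Å long (0.01).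

The point at 74% of that stretch is not the path's end: its energy stands 39.1 kcal/mol above the minimum at the product end of the path.

The calculation gives a -47.6 kcal/mol reaction energy in electronic energy between the minima at the two ends of the path at B3LYP-D3(BJ)/def2-SVP in the gas phase. B3LYP-D3(BJ)/def2-SVP puts this step's reaction energy too high: on the same geometries ωB97M-V/def2-TZVP gives -55.2 kcal/mol.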